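Notes on this one, groups as drawn first, in `CC(C)(C)/[CH:5]=[CH:4]/[CH2:9][N+:1](C)(C)[O-:7]>>CC(C)(C)[C@H:5]([CH:4]=[CH2:9])[O:7][N:1](C)C`: C5 carries a tert-butyl group and one hydrogen, C4 carries one hydrogen, C9 carries two hydrogens, and N1 carries two methyl groups.

As drawn, from left to right, this step is a [2,3]-Meisenheimer rearrangement of an allylic amine oxide.

Reading the reactant along its chain: the tert-butyl group is bonded to C5, C5 is double-bonded to C4 with the trans arrangement drawn, C4 is bonded to the methylene carbon C9, and C9 is bonded to N1. N1 has four bonds, to C9, to the two methyl carbons and to O7, and it bears the formal plus charge. O7 has one bond, to N1, and bears the formal minus charge. The reactant is neutral overall, with its two charges on neighbouring atoms. O7 and C5 stand at the two ends of the five-atom chain O7, N1, C9, C4, C5.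

Both sides hold the same atoms, so nothing enters or leaves. Four bonds change among these five atoms. C5-O7 forms, joining the two ends of the chain. C9-N1 breaks, separating the methylene carbon from the nitrogen. C4-C9 rises to a double bond. C5-C4 drops to a single bond. The nitrogen-oxygen bond stays, as do the two methyl groups on N1 and the tert-butyl group on C5. Each carbon of the chain keeps its hydrogens.

New in the product: C5 now bears O7 and is a stereocentre, drawn with one configuration. C4 and C9 make up a vinyl group, with C9 as its methylene end. N1 is neutral, with three bonds, and both formal charges are gone.

In this class one molecule passes through the saddle point; level, geometries and harmonic frequencies: B3LYP-D3(BJ)/def2-SVP; an ideal gas, 298.15 K, 1 atm; barriers count from the reactant at its lowest located minimum.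

The Gibbs free energy of activation is the electronic barrier plus the changes in zero-point energy and thermal enthalpy, plus the entropy term, which is minus the temperature times the change in entropy.

9.6 kcal/mol in electronic energy, 9.1 kcal/mol in free energy: a correction of -0.5 kcal/mol.

33 reactions of the class are counted: their median correction is -0.9 kcal/mol, and four of five run from -1.8 kcal/mol to -0.3 kcal/mol; here it lies inside that range.

Taking 0.9 kcal/mol off the electronic barrier of each of these reactions gave the one in free energy to within 0.9 kcal/mol in at least four cases in five: the margin to keep.

9.6 kcal/mol less 0.9 kcal/mol leaves 8.7 kcal/mol; computed: 9.1 kcal/mol; the gap, 0.4 kcal/mol, lies inside the margin. On the same geometries the more reliable ωB97M-V/def2-TZVP gives this step an electronic barrier of 20.6 kcal/mol.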